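How do the bonds change in `C[C:9]1=[CH:2][CH2:1][C:5](c2ccccc2Cl)=[CH:8][CH2:3]1>>C[c:9]1[cH:2][cH:1][c:5](-c2ccccc2Cl)[cH:8][cH:3]1.[H][H]`, and how high is the barrier of this step?

One bond has to be made, H1-H3, and two have to be broken, H1-C1 and C3-H3. As drawn, from left to right, this step is a loss of dihydrogen from a cyclohexa-1,4-diene to an arene. Start with the reactant, whose drawn ring has six carbons, in the order C9, C2, C1, C5, C8, C3. It holds two double bonds, C2-C9 and C8-C5. Between them stand two methylene carbons, C1 and C3, and each of these carries two hydrogens. C1 and C3 lie opposite each other across the ring, with C2 and C9 on one side and C5 and C8 on the other. H1 is one of the two hydrogens on C1, and H3 is one of the two on C3.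

The four other ring carbons differ in what they carry. C9 bears a methyl group, C5 bears an ortho-chlorophenyl group, and C2 and C8 bear one hydrogen each. C5 and C9 also lie opposite each other across the ring.

In this step H1-C1 breaks, C3-H3 breaks, and H1-H3 forms, which gives the molecule `[H][H]`. The ring bonds C1-C2, C1-C5, C9-C3 and C3-C8 are single in the reactant, and each gains double-bond character. C2-C9 and C8-C5 remain as bonds of the ring. What is new in the product `C[c:9]1[cH:2][cH:1][c:5](-c2ccccc2Cl)[cH:8][cH:3]1` is a benzene ring, in which C1 and C3 now bear one hydrogen each. The methyl group stays on C9 and the ortho-chlorophenyl group stays on C5.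

Gas phase, electronic energies, barriers from the reactant at its lowest located minimum; the geometries come from B3LYP-D3(BJ)/def2-SVP. This step's barrier reads 46.3 kcal/mol at B3LYP-D3(BJ)/def2-SVP and 50.4 kcal/mol at ωB97M-V/def2-TZVP, a move by +4.1 kcal/mol. In its class, 73 steps computed alike, the same change comes to +3.6 kcal/mol in the median and to between +3.2 kcal/mol and +4.0 kcal/mol in eight of ten: this step lies over the upper end of that span. The barrier at B3LYP-D3(BJ)/def2-SVP with the class's median added came within 0.4 kcal/mol of the barrier at ωB97M-V/def2-TZVP in eight of ten or more of these steps: allow for as much on a next step of the class. For this step the sum did not come within the allowance: 49.9 kcal/mol, 0.5 kcal/mol from its barrier at ωB97M-V/def2-TZVP; with nothing added the two barriers lie 4.1 kcal/mol apart; this step is itself among the 73 steps counted.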